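In `C[N+:9](=[CH2:5])[N-:7]C(=O)C(F)(F)F`, the methylene carbon C5 is doubly bonded to N9, and N9 carries a methyl group and a formal positive charge. N7, the neighbour of N9, carries a formal negative charge and bears a trifluoroacetyl group, whose carbonyl carbon stands directly on N7 and whose three fluorine atoms sit on the adjoining carbon. In `COC[CH:4]=[CH2:3]`, the alkene has an unsubstituted methylene end, C3, and a second carbon, C4, with one hydrogen and a methoxymethyl group. The drawn product is `COC[C@@H:4]1[CH2:5][N:9](C)[N:7](C(=O)C(F)(F)F)[CH2:3]1`. As drawn, from left to right, this step is a 1,3-dipolar cycloaddition of an azomethine imine to an alkene. Two bonds form, C5-C4 and N7-C3. C5-N9 drops to a single bond, and C4-C3 drops to a single bond. In the drawn product, C5 stands between N9 and C4, and C3 stands between N7 and C4. The methoxymethyl group stays on C4, the methyl group on N9 and the trifluoroacetyl group on N7. The product holds a five-membered ring with two adjacent nitrogen atoms and carries no formal charges. The transition state of this step has the exo shape, with methoxymethyl as the reference group on the alkene. Reading the structures leaves open where the transition state lies, how high it stands and how far the forming bonds have changed there.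

Unless something else is named, an energy here is an electronic energy at B3LYP-D3(BJ)/def2-SVP in the gas phase and a barrier is counted from the complex of the two partners. The bond orders are of Wiberg's kind, in the IAO basis and the charges are IAO charges. The atom pairs to watch are C5 with C4 and N7 with C3: at 26% of the stretch of the path in which the bonds change, the electronic energy at B3LYP-D3(BJ)/def2-SVP in the gas phase is 4.9 kcal/mol above the complex of the two partners, with C5-C4 at 2.49 Å (bond order 0.16), N7-C3 at 2.44 Å (0.14). Where does the transition state lie? The transition state comes at 42% of the stretch of the path in which the bonds change. How high does it stand? The calculation gives a 6.4 kcal/mol barrier in electronic energy above the complex of the two partners at B3LYP-D3(BJ)/def2-SVP in the gas phase. Beside it stands a 10.5 kcal/mol barrier in electronic energy above the complex of the two partners at ωB97M-V/def2-TZVP//B3LYP-D3(BJ)/def2-SVP in the gas phase. How far have the forming bonds changed at that point? The two forming bonds have made 29% of their change in bond order at the transition state, on average: by that measure (under 40% early, over 60% late) it is early; where it lies on the way, in per cent of the stretch, is another measure. The path has a single stage. Attention then returns to C5-C4 and N7-C3: at 99% of the stretch of the path in which the bonds change, the electronic energy at B3LYP-D3(BJ)/def2-SVP in the gas phase is 27.9 kcal/mol below the complex of the two partners, with C5-C4 at 1.57 Å (bond order 0.95), N7-C3 at 1.64 Å (0.88). From the point at 99% of that stretch the energy has 12.5 kcal/mol yet to fall to the minimum at the product end of the path. The calculation puts the step at a -40.4 kcal/mol reaction energy in electronic energy between the minima at the two ends of the path at B3LYP-D3(BJ)/def2-SVP in the gas phase.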